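As drawn in `COC(=O)/[CH:3]=[CH:8]/c1ccc2c(c1)C(=O)C(=O)N2.C1[CH:4]=[CH:7][CH:5]=[CH:1]1.O=c1c(Nc2ccccc2)c(Nc2ccccc2)c1=O>>COC(=O)[C@H:3]1[C@H:8](c2ccc3c(c2)C(=O)C(=O)N3)[C@@H:4]2C[C@H:1]1[CH:5]=[CH:7]2.O=c1c(Nc2ccccc2)c(Nc2ccccc2)c1=O`, the alkene carbon C3 of the substrate carries the methyl ester group, and its neighbour C8 carries the benzene ring of a fused bicyclic unit, whose second ring holds a nitrogen atom and two adjacent carbonyl groups. In the cyclopentadiene, C4 and C1 stand at the two ends of the diene, linked through the ring methylene, with C7 and C5 between them. The diphenylsquaramide, a four-membered ring with two carbonyl groups and two phenylamino groups, stands unchanged on both sides of the arrow. The drawing shows a Diels-Alder reaction of an unsaturated carbonyl compound with a squaramide beside it. C8-C4 forms at the carbon bearing the benzene ring, and C3-C1 forms at the carbon bearing the ester group. C3-C8 drops to a single bond, as do C4-C7 and C5-C1, while C7-C5 turns into a double bond. How long are the two forming bonds at the saddle point, and does the ester-bearing carbon differ from its neighbour? The forming bonds have lengths of 2.13 Å for C8-C4 and 2.30 Å for C3-C1 at the transition state. The finished bonds show C8-C4 measuring 1.57 Å at the product end and a C3-C1 distance of 1.56 Å at the path's end. How far has each bond changed? Here bond orders are Wiberg's, by GFN2-xTB. The new bonds carry a C8-C4 bond order of 0.35 at the saddle and a C3-C1 bond order of 0.25. The alkene bond has a C3-C8 bond order of 1.42. The ring bonds of the diene show a C4-C7 bond order of 1.44, a C7-C5 bond order of 1.40 and a C5-C1 bond order of 1.49. How large is the barrier, and what does the step release? For the energies, numbers mean gas-phase electronic energy, measured from the minimum at the start of the path; at the reactant end the molecules form one complex. Both geometries and energies come from OrbMol v2, a neural network potential. The potential imitates ωB97M-V/def2-TZVPD. A small network trained on like steps at the potential's target DFT level corrected both geometries and energies. This step has an activation barrier of 18.6 kcal/mol. It closes with an energy change of -22.8 kcal/mol from the first minimum to the last, where the products remain together as one complex. Only one starting arrangement and conformer of the partners was followed. Not drawn is a hydrogen bond at all three points, from a hydrogen on nitrogen of the diphenylsquaramide to a carbonyl oxygen (two bonds from C3). Not drawn is a hydrogen bond at the saddle point and at the end, from another hydrogen on nitrogen of the diphenylsquaramide to a carbonyl oxygen (two bonds from C3). The carbonyl group on the alkene lies under the diene (endo), and the other approach is not told here.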